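For the reaction `[F:3][C:1][F:7].CCC(C)(C)[C:9]#[CH:8]>>CCC(C)(C)[C:9]1=[CH:8][C@:1]1([F:3])[F:7]`, which bonds change between which atoms, and what correction does the barrier of this step carry? The carbon C1 of `[F:3][C:1][F:7]` has two bonds, one to F3 and one to F7, and no further substituent. In `[CH:8]#[C:9]C(C)(C)CC` a triple bond joins C8 and C9 at the end of the chain. C8 is the terminal carbon and bears one hydrogen. C9 bears a carbon with no hydrogen on it, and that carbon carries two methyl groups and an ethyl group. As drawn, from left to right, this step is an addition of a singlet carbene to an alkyne (a cyclopropene forms). Two bonds form, C1-C8 and C1-C9, and the triple bond C8-C9 is drawn as a double bond in the product `CCC(C)(C)[C:9]1=[CH:8][C:1]1([F:3])[F:7]`. New in it is a three-membered ring of C1, C8 and C9, in which C1 bears both fluorine atoms, C8 its hydrogen and C9 the branched alkyl group. Measured from the separated molecules, the two barriers share one level, B3LYP-D3(BJ)/def2-SVP in the gas phase, which also gave geometries and harmonic frequencies; in this class two molecules meet at the saddle point. The energy that vibrations keep at absolute zero, the zero-point energy, differs between starting point and saddle point: that difference is added to the electronic barrier. A correction of +0.7 kcal/mol leads from this step's barrier of 4.2 kcal/mol in electronic energy to 4.9 kcal/mol with zero-point energy. 94 steps of the class are counted: their median correction is +0.8 kcal/mol, and four of five run from +0.6 kcal/mol to +0.9 kcal/mol; this step's correction lies inside that range. To estimate a further step of this class, add 0.8 kcal/mol to its electronic barrier and expect to be within 0.2 kcal/mol, as for at least four in five counted steps. Applied here the rule yields 5.0 kcal/mol, the calculation 4.9 kcal/mol; that leaves 0.1 kcal/mol, which is inside the margin.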